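What the forecaster could see was the two drawn molecules, the list of bonds that change, the level and the medium; what it could not see was any number of the calculation. The structures themselves say a good deal. In the calculation's naming, partner A is `C[C:3]1=[CH:1][CH:5]=[CH:6]C1`, which bears C1, C3, C5 and C6, and partner B is `N#C[C:7]#[C:9]C#N`, which bears C7 and C9. Partner A is a five-membered carbon ring with two double bonds and one methylene group, and its methyl group stands on C3. The chain of reacting atoms in it runs from C3 over C1 and C5 to C6. Partner B is a linear chain in which C7 and C9 share a triple bond and each of them bears one cyano group. In the product `C[C@:3]12[CH:1]=[CH:5][C@H:6](C1)[C:9](C#N)=[C:7]2C#N` the bond C3-C7 forms and the bond C6-C9 forms, so a new ring closes across the old one and a bicyclic skeleton results. The bond C1-C5 rises to a double bond, while C3-C1 drops to a single bond, C5-C6 drops to a single bond and C7-C9 drops from a triple to a double bond. The reacting atoms at the saddle point form a ring of six.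

From these structures the forecaster reasoned that the two cyano groups would pull electron density out of the triple bond and make partner B a strong acceptor. It reasoned that the cyclic partner should already have its ends in the arrangement needed for reaction. The methyl group was expected to push electron density into the four-carbon chain and to raise its filled orbital. Both effects should point to a low barrier, and the forecaster thought that the outcome would be strongly exothermic. An early transition state with long forming bonds was therefore expected. The two forming bonds were not expected to be equal. The forecaster argued that partner B would bring no bias of its own, whereas it judged that the ends of partner A would differ by the methyl group. Close approach at the substituted end C3 should be disfavoured, and the methyl group was expected to spread the orbital coefficient unevenly over the chain. The forecaster concluded that C6-C9 would be the shorter contact and that C3-C7 would be the longer one. The difference between them should be moderate.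

The geometry of the saddle point comes before any energy. At the substituted end, the optimised structure has a C3-C7 distance of 2.39 Å at the transition state. The forecast of 2.32 Å for C3-C7 was 0.07 Å too short, which counts as a hit. At the unsubstituted end the same structure shows a C6-C9 distance of 2.17 Å. For this second contact, the forecast of 2.22 Å for C6-C9 was 0.05 Å too long, which counts as a hit. At the far end of the path the two contacts have become ordinary bonds, with a C3-C7 distance of 1.56 Å at the product end of the path and a C6-C9 distance of 1.55 Å.

The height of the saddle point is the next question, and it needs a convention: energies are given in electronic energy with zero-point energy at ωB97M-V/def2-TZVP//B3LYP-D3(BJ)/def2-SVP in the gas phase, unless something else is named, and a barrier is counted from the separated molecules. A decomposition is available in plain electronic energy, in which the 13.3 kcal/mol of electronic energy to distort partner A, the 14.5 kcal/mol of electronic energy to distort partner B and the electronic interaction energy of -23.4 kcal/mol between them add up to the barrier of 4.4 kcal/mol in electronic energy above the separated molecules at B3LYP-D3(BJ)/def2-SVP in the gas phase. The frontier orbitals of the two partners belong beside this interaction term, and the gap from the HOMO of partner A to the LUMO of partner B at B3LYP-D3(BJ)/def2-SVP, 2.4 eV, is smaller than the gap from the HOMO of partner B to the LUMO of partner A at B3LYP-D3(BJ)/def2-SVP, 8.6 eV. With zero-point energy and the larger basis, the climb comes out as a 9.5 kcal/mol barrier in electronic energy with zero-point energy above the separated molecules at ωB97M-V/def2-TZVP//B3LYP-D3(BJ)/def2-SVP in the gas phase. The blind forecast of 9.0 kcal/mol for the barrier in electronic energy with zero-point energy above the separated molecules at ωB97M-V/def2-TZVP//B3LYP-D3(BJ)/def2-SVP in the gas phase was 0.5 kcal/mol too low, which counts as a hit. The product side is described by a reaction energy of -41.5 kcal/mol in electronic energy with zero-point energy between the separate, relaxed molecules of the two sides at ωB97M-V/def2-TZVP//B3LYP-D3(BJ)/def2-SVP in the gas phase.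

What remains is how far the bonding has changed at the saddle point. Throughout, by bond order is meant the Wiberg bond order in the IAO basis, by charge the IAO charge, at B3LYP-D3(BJ)/def2-SVP. For the contact at the methyl-bearing carbon, C3-C7 has covered 25% of the way to its product bond order at the transition state. For the other contact, C6-C9 has covered 34% of the way to its product bond order. As a single figure for both, on average the two forming bonds stand at 30% of their change in bond order. The triple bond of partner B is found with a bond order of 2.17 for C7-C9, and the whole reorganisation is rated with a synchronicity of 0.84 at the transition state. On the position of the saddle point along the path, the blind forecast that the transition state would be early holds: this is an early transition state.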